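Start with the ring of atoms in which the bonds change: at the saddle point of this step five atoms form it, and the reaction as drawn tells you which: `C1CC1[N+:9](=[CH2:4])[O-:1].NC(=O)[CH:5]=[CH2:7]>>NC(=O)[C@H:5]1[CH2:4][N:9](C2CC2)[O:1][CH2:7]1`. The step drawn here, read from left to right, is a 1,3-dipolar cycloaddition of a nitrone to an alkene.

What are the two molecules? The nitrone `[CH2:4]=[N+:9]([O-:1])C1CC1` carries three of the five atoms in a row: C4, N9 and O1. C4 is a methylene end, double-bonded to N9; N9 bears the formal positive charge and a cyclopropyl group; O1 sits on N9 with the formal negative charge and is bonded to nothing else. The alkene `[CH2:7]=[CH:5]C(N)=O` brings the other two. C7 is its methylene end, and C5, double-bonded to C7, carries one hydrogen and the carbamoyl group. Which bonds change? C4-C5 forms, joining the carbon end of the nitrone to the alkene carbon that bears the carbamoyl group, and O1-C7 forms, joining the oxygen to the methylene end of the alkene. C4-N9 drops to a single bond, and C5-C7 drops to a single bond. What is new in the product `NC(=O)[C@@H:5]1[CH2:7][O:1][N:9](C2CC2)[CH2:4]1`? The new ring carries no formal charge: N9 is neutral with three single bonds, O1 has two single bonds, and C5 is a stereocentre as drawn.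

The two barriers told here count from the separated molecules; in this class two molecules meet at the saddle point; all at B3LYP-D3(BJ)/def2-SVP, geometries and harmonic frequencies too, as ideal gases at 298.15 K and 1 atm each. The transition state computed for this step is the exo one. To the electronic barrier are added the changes in zero-point energy and thermal enthalpy and the entropy term, which is minus the temperature times the change in entropy. This step's barrier goes from 6.4 kcal/mol in electronic energy to 20.6 kcal/mol in free energy: by +14.2 kcal/mol. +13.1 kcal/mol is the entropy term by itself: where two molecules moved and turned freely, one unit does so at the saddle point, and the rest has become vibration. In the 318 steps counted for this class the median correction is +14.6 kcal/mol, four in five from +13.6 kcal/mol to +15.5 kcal/mol; this step's correction lies inside that range. An estimate for a further step of the class: its electronic barrier and 14.6 kcal/mol on top, give or take 1.0 kcal/mol; at least four counted steps in five bear that out. On this step the rule predicts 21.0 kcal/mol, the calculation finds 20.6 kcal/mol, 0.4 kcal/mol away, inside the margin.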